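`CNC(=O)C[C@@H]1CCOC2(C1)C[CH2:1][N:6]([C:7](=[O:2])[c:4]1oc([N+](=O)[O-])c[cH:3]1)[CH2:5]C2`

Look first at the groups beside the moving part: carbonyl carbon C7 carries oxygen O2 and furan carbon C4, and ring nitrogen N6 carries the methylene carbons C1 and C5.

`CNC(=O)C[C@@H]1CCOC2(C1)C[CH2:1][N:6]([C:7](=[O:2])[c:4]1oc([N+](=O)[O-])c[cH:3]1)[CH2:5]C2`

The moving part is C7-N6. No bond forms or breaks: this is a rotation around the bond from carbon to nitrogen in a tertiary amide. Now read outward from that bond: the furan ring has a nitro group at its far end, and the spiro carbon sits across the ring from N6, with the methyl amide side chain beyond it. OrbMol v2 (a neural network potential) produced both geometries and energies.

The forecaster had the drawing, the kind of step and a note on the starting form, and no number. It took the barrier to be chiefly the loss of nitrogen lone-pair donation into the carbonyl, and it judged C1 and C5 to be almost equivalent and the spiro centre and side chain to be remote, with start and end close in energy. It reasoned that furan alone was a good donor that would compete with nitrogen for the carbonyl, but that the nitro group made the carbonyl hungrier for the lone pair and restored some double-bond character, which placed the barrier a little above that of an ordinary benzoyl piperidine. It also expected strain between the furan and a ring methylene to ease on the way up and trim the barrier, and it thought the gas phase would help too, with nothing around the polar amide to stabilise it. At the transition state it pictured nitrogen turning pyramidal, the lone pair lying roughly in the carbonyl plane, the furan fully conjugated with the carbonyl, and the axis stretched.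

What did the calculation find? The zero is the first minimum, with gas-phase electronic energy. It found a 10.9 kcal/mol barrier. The path was followed from a single starting conformer. The guess for the barrier, 15.5 kcal/mol, lay 4.6 kcal/mol too high. The end minus the start comes to 0.0 kcal/mol, and the two count as level.

What happens along the axis? C7-N6 stands at 1.43 Å at the top of the barrier, against 1.36 Å in the starting form and 1.36 Å in the final form. For the axis at the transition state the forecast was 1.45 Å, 0.02 Å too long.

Which groups trade places? The side of O2 is held by C1 in the starting form and by C5 in the final form. The torsion O2-C7-N6-C5 passes from about 165° in the starting form to 61° at the top of the barrier and to about 5° in the final form. The dihedral angle O2-C7-N6-C1 reads -61° at the top of the barrier, against about -5° in the starting form and about -160° in the final form. At the top of the barrier both groups on N6 lean toward O2, one on each face of the carbonyl plane.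

What about nitrogen? In the starting form the angle sum at N6 is 359°, at the top of the barrier about 330°, in the final form 359°. Just one of the two paths over the top was computed.

And the furan? C7-C4 runs from 1.50 Å in the starting form to 1.47 Å at the top of the barrier and to 1.50 Å in the final form. In the starting form the departure from flat about C7-C4 is about 45°, at the top of the barrier about 0°, in the final form about 45°. A turn about C7-C4 comes with the motion.

OrbMol v2 was fitted to ωB97M-V with def2-TZVPD.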